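The cyclopropyl member: `[N-:6]=[N+:4]=[O:1].C1CC1[CH:3]=[CH2:2]>>C1CC1[C@@H:3]1[O:1][N:4]=[N:6][CH2:2]1`. The tert-butyl member: `[N-:6]=[N+:4]=[O:1].CC(C)(C)[CH:3]=[CH2:2]>>CC(C)(C)[C@H:3]1[O:1][N:4]=[N:6][CH2:2]1`. The pair shown is made of two reactions of a single class: each time, from left to right as drawn, a 1,3-dipolar cycloaddition of nitrous oxide to an alkene.

One change between the two drawings: the group on C3 is a cyclopropyl ring in the cyclopropyl member and a tert-butyl group in the tert-butyl member. Left-hand side, both members: two molecules, nitrous oxide with its chain O1, N4, N6, and an alkene with its double bond between C3 and C2. Right-hand side, both members: one molecule, a five-membered ring of O1, N4, N6, C2 and C3. Two bonds form, O1-C3 and N6-C2. C3-C2 drops to a single bond, and so does O1-N4. The formal charges on N4 and N6 are gone on the right-hand side. The changed group sits directly on C3, an atom whose bonds change: an alkene carbon on the left-hand side, a ring carbon bonded to O1 on the right-hand side.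

The reaction energies compared come from the single level B3LYP-D3(BJ)/def2-SVP, for the gas phase; the structures of reactants and products were optimised once, at B3LYP-D3(BJ)/def2-SVP, and their harmonic frequencies come from that level too; either member's reaction energy is a difference between the separate, relaxed molecules of the two sides: right-hand side less left-hand side; two reaction energies within 1.0 kcal/mol of each other are too close to call; otherwise the more negative one is named as the lower; the conditions behind a free energy are an ideal gas at 1 atm for each molecule, and 298.15 K; a product that is one molecule has less free motion than the two reactants had, and only the free energy counts that loss of entropy. In electronic energy the cyclopropyl member shows a reaction energy of -8.5 kcal/mol, the tert-butyl member one of -10.6 kcal/mol; the tert-butyl member's reaction energy is the lower of the two, by 2.1 kcal/mol. In free energy the reaction energy of the cyclopropyl member is 6.0 kcal/mol and that of the tert-butyl member 4.0 kcal/mol, so that the tert-butyl member lies 2.0 kcal/mol lower. Run the tert-butyl member's reaction forwards and the cyclopropyl member's backwards, on paper: the energy of that exchange is the tert-butyl member's reaction energy less the cyclopropyl member's. The cyclopropyl member's reaction energy shifts by +14.5 kcal/mol between electronic energy and free energy; the tert-butyl member's shifts by +14.6 kcal/mol; the difference between the two changes by 0.1 kcal/mol, from -2.1 kcal/mol to -2.0 kcal/mol. For this class the count runs over 242 pairs, which draw on 211 reactions: the median sizes are 14.5 kcal/mol for the shift of a reaction energy and 0.4 kcal/mol for the change of a difference; in eight pairs out of ten the change stays at 0.9 kcal/mol or less; 177 pairs can be ranked in electronic energy, and in free energy the ranking is unchanged in 162, reversed in none and lost, as too close, in 15; this pair is one of the pairs counted for the class. For a pair of the class that was not counted, no correction is applied: the difference in electronic energy is taken over in free energy, and eight times out of ten that misses by 0.9 kcal/mol or less; the lower member stays the lower in 162 of 177 pairs that can be ranked; single reaction energies are shifted at least twice as much, 14.5 kcal/mol against 0.4 kcal/mol in the median; the 0.9 kcal/mol reflects how the differences scatter, not how accurate the harmonic treatment is. Held against that rule, this pair's difference changes by 0.1 kcal/mol, within the rule's 0.9 kcal/mol; and the tert-butyl member keeps the lower reaction energy from electronic energy to free energy.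

How often such an estimate holds was counted on some computed cases of the class; for further cases it may hold less often.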